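Notes to self, reading the drawing `C[O:9][CH2:6][C-:8]=[NH2+:4]>>C[O:9][C:8]([NH2:4])=[CH2:6]` before anything else. C8 is the carbon in the middle: it is drawn with a formal negative charge, doubly bonded to N4, which is an amino nitrogen with a formal positive charge, and singly bonded to the methylene carbon C6. C6 carries the methoxy oxygen O9. In the product `[CH2:6]=[C:8]([NH2:4])[O:9]C` the methoxy group sits on C8, N4 is a plain amino group, and C6 is a terminal methylene carbon.

What has to change: C8-O9 forms and C6-O9 breaks. O9 is bonded to one carbon in the reactant and to its neighbour in the product, so the reacting atoms C6, C8 and O9 form a ring of three atoms at the transition state.

Before any numbers, the forecast from the structures alone. The forecaster reasoned that the amino group feeds electron density into the empty orbital on C8, and that this should make C8 a reluctant acceptor for a migrating group. It thought that a methoxy group should nevertheless shift more easily than a hydrogen would, because an oxygen lone pair could begin to bind C8 while the lone pair on C8 pushes into the antibonding orbital of C6-O9; that ranking is mistaken, since hydrogen normally migrates to a carbene carbon such as C8 more easily than an alkoxy group does. The forecaster pictured something like a weakly bound methoxide next to a cationic fragment. It therefore expected C6-O9 to be markedly stretched and the C8-O9 contact to be the longer one. The forecaster concluded that C6-O9 would be further along than C8-O9 in bond order.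

The energies are electronic energies at B3LYP-D3/TZVP in the gas phase, each side as the set optimised it: the energies and the saddle point come from the RGD1 data set, which assigned the saddle point to this reaction with a trained classifier and reports no path followed from it at a DFT level. Ours are the bond orders (Wiberg, IAO basis) and the IAO charges, at B3LYP-D3(BJ)/def2-SVP on the set's geometries.

How long are the two bonds to O9 at the saddle point? In the optimised structure C8-O9 at the transition state, 1.88 Å, is shorter than C6-O9, 1.93 Å. For the forming bond, the blind forecast of 2.05 Å for C8-O9 at the transition state came out 0.17 Å too long. The forecast of 1.95 Å for C6-O9 came out 0.02 Å too long, which counts as a hit.

How far has each come? By bond order, C8-O9 has made 42% of its change in bond order, and C6-O9 has made 55% of its change in bond order. The orders themselves are a bond order of 0.47 for C8-O9 and a bond order of 0.49 for C6-O9. On the comparison of the two: the blind forecast that C6-O9 would be further along than C8-O9 at the transition state has the numbers leaning in its favour: they put C6-O9 ahead, though not by enough on every measure for a firm call. As for where the saddle point sits, the transition state is central.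

The two flanking bonds of C8 come out with a bond order of 1.38 for C8-N4 at the transition state and a bond order of 1.43 for C8-C6.

Now the energies. The calculation gives a barrier above the reactant that comes to 53.5 kcal/mol. Set against that number, the blind forecast of 30.0 kcal/mol for the barrier came out 23.5 kcal/mol too low. Comparing the two sides yields a reaction energy of -35.2 kcal/mol. For the way back there is an 88.6 kcal/mol reverse barrier above the product.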